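A: Start with the drawn ring, `C[C:9]1(C)[CH:4]=[CH:7][NH:5][CH2:3]1`. It has five members. C9 carries two methyl groups and is joined to the methylene C3 and to the alkene carbon C4. C4 is double-bonded to C7, C7 is bonded to N5, and N5 bears one hydrogen and closes the ring to C3.

B: And the product?

A: The open chain `C[C-:9](C)/[CH:4]=[CH:7]\[NH+:5]=[CH2:3]`. The bond C9-C3 breaks. As drawn, N5-C3 rises to a double bond, but C9-C4 does not. What the drawing does show is a formal negative charge on C9 and a formal positive charge on N5, with no new bond anywhere.

B: What would somebody say from the structures alone?

A: The forecaster reasoned that a neutral ring opening into separated charges should be costly when no surroundings help. It expected the height of the barrier to come from the energy of the open product. The forecaster thought that the lone pair on nitrogen could push toward C3 while the pair left on C9 could spread over the neighbouring carbons, and that this would soften the cost. The forecaster judged the product to lie high all the same, so the transition state should look like the open chain. It expected one continuous stretching motion with nothing hidden in it.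

B: Then follow the stretching bond. Conventions, please.

A: For the energies, barriers are counted from the minimum at the reactant end of the path; unless something else is named they are given in electronic energy, in the gas phase, at B3LYP-D3(BJ)/def2-SVP. For the bonds, the bond orders are of Wiberg's kind, in the IAO basis.

B: Where does the breaking bond stand on the way up?

A: The calculation gives a point on the climb: 26% into the stretch of the path in which the bonds change, the electronic energy at B3LYP-D3(BJ)/def2-SVP in the gas phase stands at 36.4 kcal/mol above the minimum at the reactant end of the path; C9-C3 is 2.07 Å long (bond order 0.78).

B: Next look at the top of the profile, at the same bond.

A: There, 63% into that stretch the energy stands at 50.3 kcal/mol; C9-C3 is 2.58 Å long (bond order 0.39).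

B: Is that point the saddle?

A: According to the calculation, the transition state lies at 63% of the stretch of the path in which the bonds change. On its position: the blind forecast that the transition state would be late holds: judged by how far the bond changes have come, the transition state is late.

B: And the course of the path as a whole?

A: On its shape: the forecast that the path would run in one stage holds: the path runs in one stage.

B: How high is the climb, then?

A: The path's own level yields a barrier of 50.3 kcal/mol in electronic energy above the minimum at the reactant end of the path at B3LYP-D3(BJ)/def2-SVP in the gas phase. A single-point energy on the same geometries yields a barrier of 59.0 kcal/mol in electronic energy above the minimum at the reactant end of the path at ωB97M-V/def2-TZVP//B3LYP-D3(BJ)/def2-SVP in the gas phase.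

B: And the height against what was said beforehand?

A: On the height: the blind forecast of 58.0 kcal/mol for the barrier in electronic energy above the minimum at the reactant end of the path at B3LYP-D3(BJ)/def2-SVP in the gas phase came out 7.7 kcal/mol too high.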